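What can be read off the drawing, before anything is assumed? The reactant `CC[C:8]1=[CH:3][CH2:1][S:7](=O)(=O)[CH2:9]1` is a five-membered ring of one sulfur and four carbons. The sulfur, S7, carries two oxygens. Two methylene carbons flank it, C1 and C9. C1 is joined to C3, which bears a single hydrogen, and C9 is joined to C8, which bears the ethyl group. A double bond links C3 and C8. The products are the diene `C=CC(=C)CC` and sulfur dioxide, `O=S=O`.

Which bonds have to change? Two bonds break, C1-S7 and C9-S7. C1-C3 rises to a double bond, C8-C9 rises to a double bond, and C3-C8 drops to a single bond.

What would one expect from these structures alone? The forecaster reasoned that such a ring fragmentation would pass through a single transition state, with no intermediate on the way. It argued that two carbon-sulfur bonds would have to stretch at once before any gain from the diene, and it expected the barrier to reflect that cost. The forecaster thought that stretching C9-S7 would develop allylic character over C9, C8 and C3, and that the ethyl group would stabilise it (probably a mistake, since the ethyl sits on C8, the middle carbon of that allyl unit, where it gives little stabilisation). So it expected C9-S7 to change before C1-S7. The forecaster expected both bonds to be partly broken and the diene partly formed at the saddle point, and it reasoned that the transition state would be central.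

A sceptic wants the terms fixed before accepting any figure. For the heights, energies are given in electronic energy at B3LYP-D3(BJ)/def2-SVP in the gas phase, unless something else is named, and a barrier is counted from the minimum at the reactant end of the path. For the bonds, bond orders are Wiberg bond orders in the IAO basis.

Where do the two carbon-sulfur bonds stand on the climb? At 25% of the stretch of the path in which the bonds change the electronic energy at B3LYP-D3(BJ)/def2-SVP in the gas phase is 13.5 kcal/mol above the minimum at the reactant end of the path, with C1-S7 at 2.16 Å (bond order 0.53), C9-S7 at 1.97 Å (0.63).

The next thing to locate is the top of the path. The transition state comes at 49% of the stretch of the path in which the bonds change. How high is that top? The calculation finds a barrier in electronic energy above the minimum at the reactant end of the path at B3LYP-D3(BJ)/def2-SVP in the gas phase that comes to 19.4 kcal/mol. Beside it stands a barrier in electronic energy above the minimum at the reactant end of the path at ωB97M-V/def2-TZVP//B3LYP-D3(BJ)/def2-SVP in the gas phase that comes to 34.4 kcal/mol.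

The blind forecast of 34.0 kcal/mol for the barrier in electronic energy above the minimum at the reactant end of the path at B3LYP-D3(BJ)/def2-SVP in the gas phase lies 14.6 kcal/mol over the calculated value. As for the place of the saddle point on the path, the blind forecast that the transition state would be central holds: judged by how far the bond changes have come, the transition state is central.

What is left of the two carbon-sulfur bonds on the descent towards the products? At 76% of the stretch of the path in which the bonds change the electronic energy at B3LYP-D3(BJ)/def2-SVP in the gas phase is 13.8 kcal/mol above the minimum at the reactant end of the path, with C1-S7 at 2.69 Å (bond order 0.10), C9-S7 at 2.50 Å (0.17).

Two single points along the way leave a question open, so each bond needs a marker of its own. For the first of the two breaking bonds, C1-S7 is half changed at 41% of the stretch of the path in which the bonds change. For the second, C9-S7 is half changed at 51% of that stretch.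

Now the sequence of these two bonds: the blind forecast that C9-S7 would change before C1-S7 along the path has the numbers leaning against it: they put C1-S7 ahead, though not by enough on every measure for a firm call. The last thing to ask about is the shape of the whole path, and here the forecast that the path would run in one stage holds: along the path the bonds change in one stage.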